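As drawn, the first reactant `CC(=O)[N-:6][N+:2](C)=[CH2:7]` carries a formal negative charge on N6 and a formal positive charge on N2. N6 bears the acetyl group, N2 bears a methyl group, and N2 is joined by a double bond to the unsubstituted methylene carbon C7. The second reactant `FC(F)(F)[C:9]#[CH:8]` is a terminal alkyne: C9 holds the trifluoromethyl group and C8 holds a hydrogen. The product `CC(=O)[N:6]1[N:2](C)[CH2:7][CH:8]=[C:9]1C(F)(F)F` is a five-membered ring. To reach it, C7-C8 forms and N6-C9 forms, so the methylene end meets the unsubstituted alkyne carbon and the acylated nitrogen meets the carbon that bears the trifluoromethyl group. In the same step C7-N2 drops to a single bond, and the triple bond between the two alkyne carbons is drawn as a double bond in the ring, while both formal charges vanish.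

The saddle point and the minima on both sides of it were optimised at B3LYP-D3(BJ)/def2-SVP; each of the other levels discussed below enters as a single point on those structures. Two questions are open. How high is the barrier? And how does the number differ when the level is exchanged while the structures are kept? On conventions, what follows is electronic energy at B3LYP-D3(BJ)/def2-SVP in the gas phase wherever nothing else is named, with each barrier counted from the separated molecules.

The shifts are taken with one functional after another. With the dispersion term left out, in electronic energy in the gas phase, the change from B3LYP-D3(BJ)/def2-SVP to B3LYP/def2-SVP//B3LYP-D3(BJ)/def2-SVP raises the barrier, counted from the separated molecules, by 7.7 kcal/mol. With the other small basis set, in electronic energy in the gas phase, the change from B3LYP-D3(BJ)/def2-SVP to B3LYP-D3(BJ)/6-31G(d)//B3LYP-D3(BJ)/def2-SVP moves the barrier, counted from the separated molecules, by 0.3 kcal/mol, which counts as about the same. Turning to the second functional, in electronic energy in the gas phase, the change from B3LYP-D3(BJ)/def2-SVP to ωB97X-D/def2-SVP//B3LYP-D3(BJ)/def2-SVP raises the barrier, counted from the separated molecules, by 3.1 kcal/mol. With the triple-zeta basis set, in electronic energy in the gas phase, the change from B3LYP-D3(BJ)/def2-SVP to ωB97X-D/def2-TZVP//B3LYP-D3(BJ)/def2-SVP raises the barrier, counted from the separated molecules, by 7.5 kcal/mol.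

What is shown concerns these levels and this one saddle point. As for the barriers themselves, with the saddle point and the minima on both sides kept as optimised at B3LYP-D3(BJ)/def2-SVP, the barrier in electronic energy above the separated molecules in the gas phase comes to 4.0 kcal/mol at B3LYP-D3(BJ)/def2-SVP, 11.7 kcal/mol at B3LYP/def2-SVP, 3.7 kcal/mol at B3LYP-D3(BJ)/6-31G(d), 7.1 kcal/mol at ωB97X-D/def2-SVP and 11.5 kcal/mol at ωB97X-D/def2-TZVP.

The reaction energies are treated apart. The geometry's own level yields a reaction energy of -66.9 kcal/mol in electronic energy between the separate, relaxed molecules of the two sides at B3LYP-D3(BJ)/def2-SVP in the gas phase. Next comes a reaction energy of -59.2 kcal/mol in electronic energy between the separate, relaxed molecules of the two sides at B3LYP/def2-SVP//B3LYP-D3(BJ)/def2-SVP in the gas phase. The third entry is a reaction energy of -66.7 kcal/mol in electronic energy between the separate, relaxed molecules of the two sides at B3LYP-D3(BJ)/6-31G(d)//B3LYP-D3(BJ)/def2-SVP in the gas phase. For the second functional the calculation finds a reaction energy of -73.6 kcal/mol in electronic energy between the separate, relaxed molecules of the two sides at ωB97X-D/def2-SVP//B3LYP-D3(BJ)/def2-SVP in the gas phase. The series closes with a reaction energy of -64.5 kcal/mol in electronic energy between the separate, relaxed molecules of the two sides at ωB97X-D/def2-TZVP//B3LYP-D3(BJ)/def2-SVP in the gas phase.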